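Two molecules are drawn: one has a ketene unit with an acetyl group on it, the other an alkyne with a bromine-bearing phenyl ring at one end: `C[C:10](=[O:2])[CH:1]=[C:3]=[O:5].Brc1ccc([C:9]#[CH:4])cc1>>C[c:10]1[o:2][cH:4][c:9](-c2ccc(Br)cc2)[c:3](=[O:5])[cH:1]1`

The step drawn here, read from left to right, is a [4+2] cycloaddition of an alpha-oxoketene with an alkyne to a 4H-pyran-4-one.

Which atoms of the ketene are in play? In `C[C:10](=[O:2])[CH:1]=[C:3]=[O:5]` the chain runs O2, C10, C1, C3, O5. C10 carries the methyl group and is double-bonded to O2. C1 carries one hydrogen and stands between C10 and C3. C3 is the ketene carbon: it is double-bonded to C1 on one side and to O5 on the other, and it carries no hydrogen. O2 and C3 are the two ends of the four-atom unit O2, C10, C1, C3 that meets the alkyne.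

And the alkyne? In `Brc1ccc([C:9]#[CH:4])cc1` C9 and C4 are joined by the triple bond. C9 carries the phenyl ring, which bears bromine para to the alkyne. C4 is the open end and carries one hydrogen.

Which bonds change? Two bonds form. O2-C4 joins the acetyl oxygen to the alkyne carbon with the hydrogen on it, and C3-C9 joins the ketene carbon to the alkyne carbon with the phenyl ring on it. None of the bonds breaks. O2-C10 drops to a single bond. C10-C1 rises to a double bond. C1-C3 drops to a single bond. C4-C9, triple in the alkyne, is a double bond in the product. C3-O5 is drawn double on both sides.

What is new in the product? It has a six-membered ring with one oxygen in it, O2, closed by those two new bonds. On this ring C10 bears the methyl group, C1 and C4 each bear one hydrogen, C9 bears the bromophenyl ring, and C3 bears O5 as the ring ketone.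

Both barriers count from the separated molecules, at B3LYP-D3(BJ)/def2-SVP in the gas phase, with geometries and harmonic frequencies of that level; in this class two molecules meet at the saddle point.

Zero-point energy is what a molecule's vibrations keep at absolute zero; a barrier takes in its change from starting point to saddle point.

16.9 kcal/mol in electronic energy, 17.9 kcal/mol with zero-point energy: a correction of +1.0 kcal/mol.

239 reactions counted for the class: a median correction of +1.0 kcal/mol, four in five between +0.7 kcal/mol and +1.3 kcal/mol.

A margin of 0.3 kcal/mol around the electronic barrier plus 1.0 kcal/mol took in at least four in five of these reactions: keep it for a further reaction.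

For this reaction the sum is 17.9 kcal/mol, the computed barrier 17.9 kcal/mol: a gap of 0.0 kcal/mol, inside the margin. On the same geometries the more reliable ωB97M-V/def2-TZVP gives this step an electronic barrier of 25.0 kcal/mol.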